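`[CH:2]#[N+:8][CH2-:9].CS/[CH:7]=[CH:6]/C>>CS[C@H:7]1[CH2:9][N:8]=[CH:2][C@@H:6]1C`

`[CH:2]#[N+:8][CH2-:9].C/[CH:6]=[CH:7]/C>>C[C@@H:6]1[CH:2]=[N:8][CH2:9][C@H:7]1C`

The two reactions drawn here belong to one class: read from left to right, each is a 1,3-dipolar cycloaddition of a nitrile ylide to an alkene.

The single change between the two structures is the group on C7: a methylthio group, bound through sulfur, in the methylthio member, and a methyl group in the methyl member. C7 is itself a reacting atom, one of the two alkene carbons, and it gains a bond in the reaction. The remaining atoms are common to both reactions. The nitrile ylide is a chain of three heavy atoms, with C2 at one end, the positively charged N8 in the middle and the negatively charged methylene carbon C9 at the other end. The alkene has a double bond between C6 and C7, and C6 bears a methyl group. Two new bonds form, C2-C6 and C9-C7, C2-N8 drops from a triple to a double bond, and C6-C7 drops to a single bond. Each product is a ring of five atoms, C2, N8, C9, C7 and C6, holding a carbon-nitrogen double bond, with the varied group on C7 beside the ring methylene C9 and the methyl group on C6.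

The geometries come from B3LYP-D3(BJ)/def2-SVP for both levels; all barriers here are electronic energies in the gas phase; either member's barrier starts from the separated molecules; no lower barrier is named where the two lie within 1.0 kcal/mol.

At M06-2X/def2-TZVP the calculation gives 7.7 kcal/mol for the methylthio member and 10.8 kcal/mol for the methyl member; between the two lies a gap of 3.1 kcal/mol, the methylthio member being the lower.

At ωB97M-V/def2-TZVP the barrier is 7.3 kcal/mol for the methylthio member and 10.5 kcal/mol for the methyl member; the methylthio member's is the lower by 3.2 kcal/mol.

Between M06-2X/def2-TZVP and ωB97M-V/def2-TZVP the two barriers move by -0.4 kcal/mol (the methylthio member) and -0.3 kcal/mol (the methyl member); the gap between the two, counted as the methyl member's barrier less the methylthio member's, changes from +3.1 kcal/mol to +3.2 kcal/mol, by 0.1 kcal/mol.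

Over 72 counted pairs, made of 93 reactions of this class, barriers move by 0.3 kcal/mol in the median, gaps by 0.2 kcal/mol, each taken without its sign; in eight of ten pairs the gap moves by 0.4 kcal/mol at most; counted over the 62 pairs whose gap is called at M06-2X/def2-TZVP: the same order at ωB97M-V/def2-TZVP in 59, the other order in none, too close to call in 3; this pair is among those counted.

For a further pair of this class, the gap at M06-2X/def2-TZVP stands for the gap at ωB97M-V/def2-TZVP, give or take 0.4 kcal/mol in eight cases of ten; a barrier by itself moves by 0.3 kcal/mol in the median, more than a gap (0.2 kcal/mol) but less than twice as far; how true either level is lies outside these numbers.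

For this pair the gap's move is 0.1 kcal/mol: within the 0.4 kcal/mol of eight in ten; the order of the two holds, with the methylthio member the lower at M06-2X/def2-TZVP as at ωB97M-V/def2-TZVP.

How often such an estimate holds was counted on some computed cases of the class; for further cases it may hold less often.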